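`C1CCC(/[CH:7]=[CH:2]\[O:1][CH2:6][CH:8]=[CH2:5])C1`

Six atoms carry everything that changes here, and at the transition state they form a ring of six in a boat shape: O1, C2, C7, C5, C8 and C6. In the reactant `C1CCC(/[CH:7]=[CH:2]\[O:1][CH2:6][CH:8]=[CH2:5])C1` these atoms make an open chain. C7 and C2 share a double bond, C2 is bonded to O1, O1 to the methylene carbon C6, C6 to C8, and C8 shares a double bond with the terminal carbon C5. C7 also bears the cyclopentyl ring, which takes no part in the bond changes.

What has to happen to reach the product `C1CCC([C@H:7]([CH2:5][CH:8]=[CH2:6])[CH:2]=[O:1])C1`? C7-C5 forms between the two ends of the chain. O1-C6 breaks in its middle. C2-O1 rises to a double bond, which gives the aldehyde group. C6-C8 rises to a double bond as well. C7-C2 drops to a single bond, and C8-C5 drops to a single bond. C7 becomes a stereocentre that holds the cyclopentyl ring, the aldehyde carbon and the new allyl chain.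

Three questions are open. Do the breaking of the carbon-oxygen bond and the making of the carbon-carbon bond go together or one after the other? Where on the path does the transition state lie? How high is it?

Two conventions are needed to follow the path. On the bonds, by bond order is meant the Wiberg bond order in the IAO basis. On the energies, barriers are counted from the minimum at the reactant end of the path; unless something else is named they are given in electronic energy, in the gas phase, at B3LYP-D3(BJ)/def2-SVP.

The sequence comes first, and the two bonds to watch are the one across the ends of the chain and the one at the oxygen. In the calculation, along the path O1-C6 changes before C7-C5. A further question is whether this sequence splits the path into separate parts, and the computed answer is that along the path the bonds change in one stage.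

Now to the top of the path. What there is to look at is the distance that still separates the two chain ends, and how much bonding remains between the oxygen and its methylene carbon. The optimised saddle point is the place where at 39% of the stretch of the path in which the bonds change the electronic energy at B3LYP-D3(BJ)/def2-SVP in the gas phase is 30.2 kcal/mol above the minimum at the reactant end of the path, with C7-C5 at 2.51 Å (bond order 0.26), O1-C6 at 2.03 Å (0.36).

How high is this point? The climb along the path comes out as a barrier of 30.2 kcal/mol in electronic energy above the minimum at the reactant end of the path at B3LYP-D3(BJ)/def2-SVP in the gas phase. On the same geometries, a second functional with a bigger basis gives a barrier of 36.8 kcal/mol in electronic energy above the minimum at the reactant end of the path at ωB97M-V/def2-TZVP//B3LYP-D3(BJ)/def2-SVP in the gas phase.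

Beyond the top, the thing to look at is the product end of the stretch. Has the new carbon-carbon contact come to the length of a bond there, how wide is the gap at the oxygen, and where does the energy stand? Close to the end, at 98% of the stretch of the path in which the bonds change the electronic energy at B3LYP-D3(BJ)/def2-SVP in the gas phase is 1.4 kcal/mol above the minimum at the reactant end of the path, with C7-C5 at 1.71 Å (bond order 0.89), O1-C6 at 2.56 Å (0.02).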